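`[H]/N=[C:1](/CC)[CH:5](C)[C-:7]=[NH2+:3]`

Two bonds carry this rearrangement: C1-C7 forms and C1-C5 breaks. That is the whole of the skeletal change, and it is worth seeing what it means for the groups involved.

The starting material is `[H]/N=[C:1](/CC)[CH:5](C)[C-:7]=[NH2+:3]`. C1 is the imine carbon; it bears an ethyl group and is attached to C5. C5 is a saturated carbon with one hydrogen and a methyl group, and its other neighbour is C7. C7 is drawn with a negative charge and a double bond to N3, which carries two hydrogens and a positive charge. The product is `[H]/N=[C:1](CC)\[C:7]([NH2:3])=[CH:5]/C`. There the imine carbon C1 sits on C7. N3 is an ordinary amino group on C7, and the formal charges are gone. So the imine unit, ethyl group and all, moves from one carbon to its neighbour. In the drawings C7-N3 drops to a single bond and C7-C5 rises to a double bond.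

C1, C5 and C7 are the three atoms that matter. While C1 is in contact with both of the others, they make a ring of three atoms, and this is the shape of the transition state.

The questions for a chemist are plain ones. How high is the barrier for such a shift? Where on the path does the transition state lie? How do the two changing bonds to C1 stand as the imine carbon crosses over?

Two conventions come before any numbers. For the energies, barriers are counted from the minimum at the reactant end of the path; unless something else is named they are given in electronic energy, in the gas phase, at B3LYP-D3(BJ)/def2-SVP. For the bonds, the bond orders are of Wiberg's kind, in the IAO basis.

Now walk along the path from the reactant end and keep an eye on C1 and its two partners. The thing to look at is the distance from C1 to C7 set against the distance from C1 to C5. The calculation finds that at 24% of the stretch of the path in which the bonds change the electronic energy at B3LYP-D3(BJ)/def2-SVP in the gas phase is 18.4 kcal/mol above the minimum at the reactant end of the path, with C1-C7 at 1.97 Å (bond order 0.23), C1-C5 at 1.66 Å (0.79).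

Next comes the top of the path. As for its place, the transition state lies at 49% of the stretch of the path in which the bonds change, and judged by how far the bond changes have come, the transition state is central. How does the path look as a whole? By the calculation, the path has a single stage.

The progress of each bond can be pinned to a place on the path as well. According to the calculation, C1-C7 is half changed at 44% of the stretch of the path in which the bonds change, and C1-C5 is half changed at 54% of that stretch.

What does the shift cost? The calculation gives a barrier of 28.1 kcal/mol in electronic energy above the minimum at the reactant end of the path at B3LYP-D3(BJ)/def2-SVP in the gas phase. With the energy taken again on the same geometries, it gives a barrier of 32.1 kcal/mol in electronic energy above the minimum at the reactant end of the path at ωB97M-V/def2-TZVP//B3LYP-D3(BJ)/def2-SVP in the gas phase.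

Beyond the top, the same two distances are again the thing to check, now on the product side of the crossing. The calculation finds that at 75% of the stretch of the path in which the bonds change the electronic energy at B3LYP-D3(BJ)/def2-SVP in the gas phase is 16.9 kcal/mol above the minimum at the reactant end of the path, with C1-C7 at 1.59 Å (bond order 0.88), C1-C5 at 2.03 Å (0.23).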